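What happens when this alpha-oxoketene meets this alkyne, and what barrier does the step carry?

Read the groups off the drawing, `C[C:3](=[O:10])[CH:8]=[C:4]=[O:7].CCO[C:2]#[CH:1]>>CCO[c:2]1[o:10][c:3](C)[cH:8][c:4](=[O:7])[cH:1]1`: a methyl group sits on C3, a hydrogen on C8, an ethoxy group on C2 and a hydrogen on C1. The step drawn here, read from left to right, is a [4+2] cycloaddition of an alpha-oxoketene with an alkyne to a 4H-pyran-4-one.

The ketene carries two carbon-oxygen double bonds. O10 is the oxygen of the acetyl group, double-bonded to C3. O7 is the ketene oxygen, double-bonded to C4, and C4 is also double-bonded to C8, so two double bonds meet at C4. C8 stands between C3 and C4, and C3-C8 is drawn as a single bond. The reacting stretch therefore runs O10, C3, C8, C4: four atoms, with a double bond at each end and a single bond in the middle.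

The alkyne has one triple bond, C2-C1. The oxygen of the ethoxy group is joined directly to C2, and C1 is the end of the chain.

Two bonds form: O10-C2 and C4-C1. The acetyl oxygen thus joins the alkyne carbon that bears the ethoxy group, and the ketene carbon joins the alkyne carbon that bears the hydrogen. Within the four-atom stretch, O10-C3 drops to a single bond, C8-C4 drops to a single bond, and C3-C8 rises to a double bond. C2-C1 goes from a triple bond to a double bond. C4-O7 is drawn double in both the ketene and the product.

The product, `CCO[c:2]1[cH:1][c:4](=[O:7])[cH:8][c:3](C)[o:10]1`, is new in one thing: a six-membered ring with one oxygen in it. In that ring O10 links C3, which keeps its methyl group, to C2, which keeps its ethoxy group; C4 bears O7 as the ring carbonyl, and C1 and C8 each keep a hydrogen.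

Counted from the separated molecules; in this class two molecules meet at the saddle point; all at B3LYP-D3(BJ)/def2-SVP, geometries and harmonic frequencies too, as ideal gases at 298.15 K and 1 atm each. The Gibbs free energy of activation is the electronic barrier plus the changes in zero-point energy and thermal enthalpy, plus the entropy term, which is minus the temperature times the change in entropy. In electronic energy 2.4 kcal/mol, in free energy 15.2 kcal/mol: this reaction's correction comes to +12.8 kcal/mol. By itself the entropy term is +12.3 kcal/mol: two molecules that moved freely are one unit at the saddle point, and that motion is now vibration. Four in five of 239 counted reactions of the class show a correction from +11.4 kcal/mol to +13.9 kcal/mol, median +12.7 kcal/mol; here it lies inside that range. For a further reaction of the class: its electronic barrier plus 12.7 kcal/mol, margin 1.3 kcal/mol: enough in at least four of five counted reactions. 2.4 kcal/mol plus 12.7 kcal/mol makes 15.1 kcal/mol; computed: 15.2 kcal/mol; the gap, 0.1 kcal/mol, lies inside the margin.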